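Start with what the drawing alone can settle. Methyl azide, `C[N:4]=[N+:5]=[N-:1]`, carries its methyl group on N4, has N5 in the middle, and ends in N1, which bears no substituent. The alkyne `C[C:7]#[C:8]c1ccccc1Cl` has two different ends: C7 bears a methyl group, and C8 bears the ortho-chlorophenyl ring, whose chlorine stands on the ring carbon next to the one joined to C8.

What has to be known at the outset? Which atoms can meet. N4 and N1 must each find an alkyne carbon, and there are two ways to pair them. Path 1 is drawn as `C[N:4]=[N+:5]=[N-:1].C[C:7]#[C:8]c1ccccc1Cl>>C[n:4]1[n:5][n:1][c:8](-c2ccccc2Cl)[c:7]1C`: N4-C7 forms and N1-C8 forms, which sets the methyl-bearing nitrogen beside the methyl-bearing carbon. Path 2 is drawn as `C[N:4]=[N+:5]=[N-:1].C[C:7]#[C:8]c1ccccc1Cl>>C[n:4]1[n:5][n:1][c:7](C)[c:8]1-c1ccccc1Cl`: N4-C8 forms and N1-C7 forms, which sets the methyl-bearing nitrogen beside the carbon that bears the aryl ring. Either way the product ring has five atoms: N4, N5, N1, C7 and C8.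

What could be argued from the drawing alone, before any energy is known? The forecaster reasoned that the aryl group would push the acceptor character of the alkyne toward C7. It mistook N1 for the more nucleophilic end, which in an azide is the substituted nitrogen, here N4. On that premise, the pairing of N1 with C7 would help path 2. The forecaster judged that this electronic bias should be small. The forecaster thought that the methyl group on N4 would have to sit beside the twisted aryl ring and its chlorine in path 2. In path 1 that methyl group would face only the methyl group on C7, and the aryl ring would lie next to the bare N1, where it could rotate freely. The forecaster argued that this arrangement would outweigh the weak electronic bias. The forecaster expected that path 1 would have the lower barrier, and that a definite margin would separate the two transition states.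

Read every energy as electronic energy at ωB97M-V/def2-TZVP on geometries from B3LYP-D3(BJ)/def2-SVP in the gas phase unless the sentence names something else, and every barrier as measured from the separated molecules. On the order of the two barriers, the blind forecast that path 1 would have the lower barrier does not hold: the barrier in electronic energy above the separated molecules at ωB97M-V/def2-TZVP//B3LYP-D3(BJ)/def2-SVP in the gas phase on path 1, 21.2 kcal/mol, is higher than that on path 2, 19.6 kcal/mol. The blind forecast of 1.5 kcal/mol for the gap by which path 1 would lie below the other, both barriers taken in electronic energy above the separated molecules at ωB97M-V/def2-TZVP//B3LYP-D3(BJ)/def2-SVP in the gas phase, came out 3.1 kcal/mol too large.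

What does the difference come to when it is stated by itself? In the calculation, the barrier in electronic energy above the separated molecules at ωB97M-V/def2-TZVP//B3LYP-D3(BJ)/def2-SVP in the gas phase of path 1 lies 1.6 kcal/mol above that of path 2. Path 2 is favoured over path 1, of the paths computed.

An energy gap still leaves open what the two saddle points look like. Do the two new bonds stand at one length within each structure? N4-C7 at the transition state of path 1, 2.14 Å, is shorter than N1-C8, 2.24 Å. Turning to path 2, N1-C7 at the transition state of path 2, 2.12 Å, is shorter than N4-C8, 2.24 Å.

A length is one gauge of progress. A second gauge is needed, and by bond order is meant the Wiberg bond order in the IAO basis, at B3LYP-D3(BJ)/def2-SVP. Does a difference in length mean that one forming bond has made its change ahead of its partner? N4-C7 and N1-C8 are about equally far along at the transition state of path 1. N1-C7 and N4-C8 are about equally far along at the transition state of path 2.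

And where along the way does each saddle point stand? The transition state is early in both paths. Can the two paths be told apart by how far they have come there? The two paths are about the same in the mean share of their change in bond order that the two forming bonds have made and the synchronicity, all at the transition state.

What of the far end of each path, where the two rings differ in the placing of their substituents? There, the reaction energy in electronic energy between the separate, relaxed molecules of the two sides at ωB97M-V/def2-TZVP//B3LYP-D3(BJ)/def2-SVP in the gas phase on path 2, -73.8 kcal/mol, and that on path 1, -74.4 kcal/mol, are about the same.

One check remains: what do the barriers look like at the level used for the geometries? Set side by side, the barrier in electronic energy above the separated molecules at B3LYP-D3(BJ)/def2-SVP in the gas phase on path 1, 16.2 kcal/mol, is higher than that on path 2, 13.7 kcal/mol.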